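Two groups sit on reacting atoms in `CO[c:5]1o[cH:1][cH:2][cH:9]1.C1COC([CH:3]=[O:7])O1>>CO[C@:5]12O[C@H:1]([CH:2]=[CH:9]1)[C@H:3](C1OCCO1)[O:7]2`: a methoxy group on C5 of the furan `COc1ccco1`, and a 1,3-dioxolan-2-yl group on C3, the aldehyde carbon of `O=CC1OCCO1`. The second member, `CO[c:5]1o[cH:1][cH:2][cH:9]1.Clc1ccccc1[CH:3]=[O:7]>>CO[C@:5]12O[C@H:1]([CH:2]=[CH:9]1)[C@H:3](c1ccccc1Cl)[O:7]2`, has a 2-chlorophenyl group on C3, from `[O:7]=[CH:3]c1ccccc1Cl`, and nothing else is changed. Two bonds form in each case, C1-C3 and C5-O7, so the varied group stands directly on an atom that gains a bond. C3-O7 drops to a single bond, and C2-C9 rises to a double bond in the bridged product.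

The forecaster reasoned that the barrier would depend on how electron-poor and how accessible the carbonyl was. The two oxygen atoms next to C3 were expected to pull electron density inductively and to lower the empty orbital of the carbonyl. The forecaster judged that the acetal ring could rotate away from the furan. The 2-chlorophenyl group would be conjugated with the carbonyl, and that conjugation should be partly given up as C3 pyramidalized. The ortho chlorine was expected to force a twist or a tight contact with the furan. The forecaster concluded that the 1,3-dioxolan-2-yl aldehyde would reach its transition state more easily, by a moderate margin.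

The setting, unless another is named: electronic energy, ωB97M-V/def2-TZVP//B3LYP-D3(BJ)/def2-SVP, the gas phase, with a barrier measured from the separated molecules. The blind forecast that the 1,3-dioxolan-2-yl member would have the lower barrier holds: the barrier in electronic energy above the separated molecules at ωB97M-V/def2-TZVP//B3LYP-D3(BJ)/def2-SVP in the gas phase for the 1,3-dioxolan-2-yl member, 8.4 kcal/mol, is lower than that for the 2-chlorophenyl member, 12.2 kcal/mol. On the size of the gap, the blind forecast of 2.5 kcal/mol for the gap by which the 1,3-dioxolan-2-yl member would lie below the other, both barriers taken in electronic energy above the separated molecules at ωB97M-V/def2-TZVP//B3LYP-D3(BJ)/def2-SVP in the gas phase, came out 1.3 kcal/mol too small, which counts as a hit. In the calculation, the barrier in electronic energy above the separated molecules at ωB97M-V/def2-TZVP//B3LYP-D3(BJ)/def2-SVP in the gas phase of the 1,3-dioxolan-2-yl member lies 3.8 kcal/mol below that of the 2-chlorophenyl member.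

The two transition states come next. The bond orders are of Wiberg's kind, in the IAO basis and the charges are IAO charges, at B3LYP-D3(BJ)/def2-SVP. The varied group stands on C3, and the bond that C3 gains is C1-C3. The two members are about the same in the share of its change in bond order that C1-C3 has made, the charge on C1, the charge on C5 and the charge on C3, all at the transition state. The other new bond joins O7 of the carbonyl to C5, the carbon that bears the methoxy group. The share of its change in bond order that C5-O7 has made at the transition state of the 1,3-dioxolan-2-yl member, 23%, is smaller than that at the transition state of the 2-chlorophenyl member, 31%. At the oxygen end of that bond, the charge on O7 at the transition state of the 2-chlorophenyl member, -0.56 e, is more positive than that at the transition state of the 1,3-dioxolan-2-yl member, -0.59 e. Within each member, C1-C3 is further along than C5-O7 at the transition state of the 1,3-dioxolan-2-yl member, and at the transition state of the 2-chlorophenyl member, C5-O7 is less advanced than C1-C3. Along the path, the transition state is central in both members.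

The step ends in `CO[C@@]12C=C[C@@H](O1)[C@H](C1OCCO1)O2` and `CO[C@@]12C=C[C@@H](O1)[C@H](c1ccccc1Cl)O2`, and the reaction energy in electronic energy between the separate, relaxed molecules of the two sides at ωB97M-V/def2-TZVP//B3LYP-D3(BJ)/def2-SVP in the gas phase for the 2-chlorophenyl member, -6.5 kcal/mol, is higher than that for the 1,3-dioxolan-2-yl member, -10.0 kcal/mol. For comparison, the barrier in electronic energy above the separated molecules at B3LYP-D3(BJ)/def2-SVP in the gas phase for the 2-chlorophenyl member, 10.9 kcal/mol, is higher than that for the 1,3-dioxolan-2-yl member, 4.5 kcal/mol.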